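On the board you have `[O:9]=[CH:1][O:2][C@@H:5]([CH2:4][N+](=O)[O-])C(F)(F)F`. C4 carries the nitro group and H4, and C5, next to it, carries O2 of the formate and a trifluoromethyl group. The other member, `CC(C)(C)[C@H:5]([CH2:4][N+](=O)[O-])[O:2][CH:1]=[O:9]`, has a tert-butyl group on C5 in that place.

What happens to these molecules? For the trifluoromethyl member, the step as drawn is `O=[N+]([O-])[CH2:4][C@@H:5](C(F)(F)F)[O:2][CH:1]=[O:9]>>[OH:9][CH:1]=[O:2].O=[N+]([O-])/[CH:4]=[CH:5]/C(F)(F)F`. You can read the changes off it: H4-O9 forms, H4-C4 breaks and C5-O2 breaks. C4-C5 rises to a double bond, O2-C1 rises to a double bond, and C1-O9 drops to a single bond. The reacting atoms form a ring of six atoms at the transition state. And the group we changed? It stands on C5, a reacting atom that gives up its bond to O2.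

What would you guess from the structures alone? The forecaster reasoned that stretching C5-O2 would leave some positive character on C5. It expected the tert-butyl group to stabilize that charge and the emerging double bond. It reasoned that the trifluoromethyl group would destabilize that charge. The forecaster judged the added acidity at H4 to be a marginal help. The forecaster reasoned that the nitro group would mute the effect of the group on C5. It expected the tert-butyl member to have the lower barrier, and it guessed how wide the gap would be.

Now for the energies: unless something else is named, barriers are counted from the reactant at its lowest located minimum and given in electronic energy, in the gas phase, at ωB97M-V/def2-TZVP//B3LYP-D3(BJ)/def2-SVP. The blind forecast that the tert-butyl member would have the lower barrier holds: the barrier in electronic energy above the reactant at its lowest located minimum at ωB97M-V/def2-TZVP//B3LYP-D3(BJ)/def2-SVP in the gas phase for the tert-butyl member, 42.1 kcal/mol, is lower than that for the trifluoromethyl member, 46.2 kcal/mol. On the width of the gap, the blind forecast of 4.0 kcal/mol for the gap by which the tert-butyl member would lie below the other, both barriers taken in electronic energy above the reactant at its lowest located minimum at ωB97M-V/def2-TZVP//B3LYP-D3(BJ)/def2-SVP in the gas phase, came out 0.1 kcal/mol too small, which counts as a hit. From one member to the other, the barrier in electronic energy above the reactant at its lowest located minimum at ωB97M-V/def2-TZVP//B3LYP-D3(BJ)/def2-SVP in the gas phase of the trifluoromethyl member lies 4.1 kcal/mol above that of the tert-butyl member.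

What do the two transition states look like? By bond order is meant the Wiberg bond order in the IAO basis, by charge the IAO charge, at B3LYP-D3(BJ)/def2-SVP. Start with C5-O2, the bond on the atom that carries the changed group. At the transition state of the trifluoromethyl member, H4-O9 is further along than C5-O2, and at the transition state of the trifluoromethyl member, C5-O2 is less advanced than H4-C4. Now the two bonds to H4. H4-C4 and H4-O9 are about equally far along at the transition state of the trifluoromethyl member, and H4-C4 and H4-O9 are about equally far along at the transition state of the tert-butyl member.

How far has each step come overall? The mean share of their change in bond order that the three forming and breaking bonds have made at the transition state of the tert-butyl member, 55%, is smaller than that at the transition state of the trifluoromethyl member, 61%. The transition state of the trifluoromethyl member is late, and the transition state of the tert-butyl member is central. How evenly do the bonds change? The synchronicity at the transition state of the tert-butyl member, 0.94, is larger than that at the transition state of the trifluoromethyl member, 0.85. And where does the step end? The reaction energy in electronic energy between the separate, relaxed molecules of the two sides at ωB97M-V/def2-TZVP//B3LYP-D3(BJ)/def2-SVP in the gas phase for the trifluoromethyl member, 19.2 kcal/mol, is higher than that for the tert-butyl member, 15.9 kcal/mol.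

Now the charges on the ring. The charge on C5 at the transition state of the trifluoromethyl member, 0.02 e, is more negative than that at the transition state of the tert-butyl member, 0.10 e. The charge on O9 at the transition state of the tert-butyl member, -0.42 e, is more negative than that at the transition state of the trifluoromethyl member, -0.38 e, and the charge on O2 at the transition state of the tert-butyl member, -0.39 e, is more negative than that at the transition state of the trifluoromethyl member, -0.34 e.

Does the charge on O2 at the transition state go along with the barrier?

In this pair the lower barrier in electronic energy above the reactant at its lowest located minimum at ωB97M-V/def2-TZVP//B3LYP-D3(BJ)/def2-SVP in the gas phase goes with the more negative charge on O2 at the transition state.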